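How far off was a forecast made from the structures alone for this step, item by item?

Let us begin with what the forecaster could see, and what it could not. The forecaster saw the structures, the bonds that change, the level, the medium and what was asked. No number of the calculation reached it. Here is the reaction in front of it: `[CH2:8]=[NH+:4][CH2-:7].C[C:3](C)=[CH:9]C(F)(F)F>>C[C:3]1(C)[CH2:8][NH:4][CH2:7][C@@H:9]1C(F)(F)F`.

As drawn, from left to right, this step is a 1,3-dipolar cycloaddition of an azomethine ylide to an alkene.

Partner A is `[CH2:8]=[NH+:4][CH2-:7]`, which bears N4, C7 and C8, and partner B is `C[C:3](C)=[CH:9]C(F)(F)F`, which bears C3 and C9.

Read the drawing slowly. In partner A, N4 stands between C7 and C8, with a double bond to C8 and a formal negative charge on C7. In partner B, a double bond joins C3 and C9; C3 bears two methyl groups and C9 bears the trifluoromethyl group. Two bonds form, C8-C3 and C7-C9. C8-N4 drops to a single bond, and so does C3-C9. The product is a five-membered ring of C3, C8, N4, C7 and C9.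

Now the reasoning from those structures. The forecaster reasoned that partner A was a very reactive dipole with a small gap to the empty orbital of the alkene. The trifluoromethyl group on C9 should help the attack of partner A by lowering the empty orbital of partner B. The two methyl groups on C3 should donate electron density and hem in that carbon, so bonding to C3 would trail bonding to C9. The forecaster expected the new quaternary center at C3 to add to the barrier. The forecaster judged that the reactive dipole and the trifluoromethyl group would work against that cost. The forecaster expected C7-C9 to stand shorter than C8-C3 at the saddle point. The forecaster reasoned that a strongly exothermic closure to a saturated ring would give an early transition state, with both forming bonds still long.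

Now we can open the calculation, and we start with the height of the step. What follows is enthalpy at ωB97M-V/def2-TZVP on geometries from B3LYP-D3(BJ)/def2-SVP in the gas phase wherever nothing else is named, with each barrier counted from the separated molecules. The first height to name is a 3.0 kcal/mol barrier in enthalpy above the complex of the two partners at ωB97M-V/def2-TZVP//B3LYP-D3(BJ)/def2-SVP in the gas phase. The second height to name is a -0.6 kcal/mol barrier in enthalpy above the separated molecules at ωB97M-V/def2-TZVP//B3LYP-D3(BJ)/def2-SVP in the gas phase. The blind forecast of 10.0 kcal/mol for the barrier in enthalpy above the separated molecules at ωB97M-V/def2-TZVP//B3LYP-D3(BJ)/def2-SVP in the gas phase came out 10.6 kcal/mol too high.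

The separated molecules first bind to a complex that lies 3.6 kcal/mol below them; the saddle point lies above that complex and below the separated molecules: hence the minus sign.

The step as a whole comes with a -68.3 kcal/mol reaction energy in enthalpy between the separate, relaxed molecules of the two sides at ωB97M-V/def2-TZVP//B3LYP-D3(BJ)/def2-SVP in the gas phase. What does it cost to bring each partner into shape? The electronic distortion energy of partner A at B3LYP-D3(BJ)/def2-SVP in the gas phase, 4.2 kcal/mol, is smaller than that of partner B, 5.8 kcal/mol. Once the partners are in that shape, the calculation finds an electronic interaction energy of -14.9 kcal/mol between the two distorted partners at the transition state at B3LYP-D3(BJ)/def2-SVP in the gas phase.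

Take the orbitals of the separate partners next. The gap from the HOMO of partner B to the LUMO of partner A at B3LYP-D3(BJ)/def2-SVP, 7.5 eV, is larger than the gap from the HOMO of partner A to the LUMO of partner B at B3LYP-D3(BJ)/def2-SVP, 3.8 eV.

What happens to the charge? Charges are IAO charges and bond orders are Wiberg bond orders in the IAO basis, at B3LYP-D3(BJ)/def2-SVP. Partner A has given up 0.16 e of charge at the transition state, and partner B has taken up 0.16 e of charge at the transition state.

Let us look at the two forming bonds, one at a time. The optimised structure has a C8-C3 distance of 2.45 Å at the transition state. The forecast of 2.50 Å for C8-C3 came out 0.05 Å too long, which counts as a hit.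

The second forming bond comes out with a C7-C9 distance of 2.64 Å. The forecast of 2.20 Å for C7-C9 came out 0.44 Å too short. The guess that C7-C9 would stand shorter than C8-C3 at the saddle point does not hold: C8-C3 is the shorter of the two.

For scale, the ring of the product has a C8-C3 distance of 1.55 Å at the product end of the path and a C7-C9 distance of 1.57 Å.

How far have the bonds come? The path runs in one stage. The saddle point carries a C8-C3 bond order of 0.23 at the transition state and a C7-C9 bond order of 0.19. The bonds already present in partner A and partner B stand at a C8-N4 bond order of 1.34, a C3-C9 bond order of 1.61 and an N4-C7 bond order of 1.39. C8-C3 has covered 22% of the way to its product bond order, and C7-C9 has covered 17% of the way to its product bond order. Over both bonds, the two forming bonds have made 20% of their change in bond order on average. The blind forecast that the transition state would be early holds: this is an early transition state.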